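`C[C:2](=[O:4])/[CH:7]=[CH:6]\[O:3][C:8](=O)C(F)F>>C/[C:2]([O:4][C:8](=O)C(F)F)=[CH:7]/[CH:6]=[O:3]`

`C[C:2](=[O:4])/[CH:7]=[CH:6]\[O:3][CH:8]=O>>C/[C:2]([O:4][CH:8]=O)=[CH:7]/[CH:6]=[O:3]`

The two reactions drawn here belong to one class: read from left to right, each is a 1,5-shift of an acyl group between the two oxygens of an enol ester of a 1,3-dicarbonyl compound.

One change separates the two structures: the group on C8. The difluoromethyl member has a difluoromethyl group there, the hydrogen member a hydrogen, and everything else is drawn alike. Note for later: C8 is itself a reacting atom, so the changed group sits directly on an atom that gains one bond and loses another.

Each reactant is a short open chain. A methyl group sits on the ketone carbon C2, which carries O4 as its carbonyl oxygen. C2 is joined to C7, C7 is double-bonded to C6, and C6 carries O3. O3 is the ester oxygen, bonded to the carbonyl carbon C8. The difluoromethyl member is an enol ester of difluoroacetic acid, the hydrogen member an enol ester of formic acid.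

In both members O4-C8 forms and O3-C8 breaks, so C8, with its carbonyl oxygen and its group, passes from O3 to O4. The chain rearranges with it: C2-C7 rises to a double bond, C6-O3 rises to a double bond, O4-C2 drops to a single bond, and C7-C6 drops to a single bond. In each product C2 carries the methyl group and the ester oxygen O4 and is double-bonded to C7, and C6 is an aldehyde carbon with O3 as its carbonyl oxygen.

The geometries come from the gas phase for both media; two barriers that lie 1.0 kcal/mol or less apart count as too close to call; the kind of energy and the level stay the same throughout: electronic energy, at B3LYP-D3(BJ)/def2-SVP; for either member a barrier is the height above the reactant at its lowest located minimum. In the gas phase the calculation gives 11.4 kcal/mol for the difluoromethyl member and 14.5 kcal/mol for the hydrogen member; the difluoromethyl member's is the lower by 3.1 kcal/mol. The difluoromethyl member comes to a barrier of 11.3 kcal/mol in a conductor-like polarizable continuum model of acetonitrile, the hydrogen member to one of 14.8 kcal/mol, a gap of 3.5 kcal/mol with the difluoromethyl member as the lower. Set against the gas phase, the conductor-like model of acetonitrile moves the difluoromethyl member's barrier by -0.1 kcal/mol and the hydrogen member's by +0.3 kcal/mol; the gap between the two, counted as the hydrogen member's barrier less the difluoromethyl member's, changes from +3.1 kcal/mol to +3.5 kcal/mol, by 0.4 kcal/mol. Among 311 counted pairs that 235 reactions of the class form, a gap moves by 0.3 kcal/mol in the median where a barrier moves by 0.5 kcal/mol (sizes alone), and by 0.8 kcal/mol or less in eight pairs of ten; where the gap is called in the gas phase, in 175 pairs, the order holds in the conductor-like model of acetonitrile in 149, turns in none and is too close to call in 26; this pair is one of those counted. If a further pair of this class is in question, the estimate of the gap in the conductor-like model of acetonitrile is the gap in the gas phase, to within 0.8 kcal/mol in eight cases of ten; against a gap's 0.3 kcal/mol, a barrier's own median move is 0.5 kcal/mol: more, but not twice as much; how true the continuum model is lies outside these numbers. With 0.4 kcal/mol, the move of this pair's gap lies within the 0.8 kcal/mol that eight of ten keep; the pair's order holds: the difluoromethyl member has the lower barrier in the gas phase and in the conductor-like model of acetonitrile.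

How often such an estimate holds was counted on some computed cases of the class; for further cases it may hold less often.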